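I have one drawing in front of me: `CC(C)(O[CH:6]=[O:8])[C:3](=O)[CH3:4]>>CC1(C)O[CH:6]([CH3:4])[O:8][C:3]1=O`. The forecaster pictured a methyl group migrating while a ring closes. I read the atoms for myself now. C3 is a ketone carbon. It carries the methyl carbon C4 and stands next to a quaternary carbon with two further methyl groups. That quaternary carbon holds an oxygen, and this oxygen leads on to the formyl carbon C6, which is double-bonded to O8. On the right of the arrow I count a ring of five atoms: the quaternary carbon, its oxygen, C6, O8 and C3. C4 now stands on C6. C3 keeps its carbonyl oxygen, and C6 keeps its hydrogen. So C6-C4 forms, C3-O8 forms and C4-C3 breaks. C6-O8 drops to a single bond. Two bonds form and one breaks, and those are what I track.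

Now the forecast, before any number. The forecaster reasoned that nothing in the molecule offered a lone pair or a conjugated system to stabilise a carbon group in transit. It reasoned that the methyl must be bridged between C3 and C6 with both partial bonds long and weak. The forecaster concluded that shifting a saturated carbon over such a bridge would be intrinsically costly. The forecaster argued that bond breaking at C3 and bond making at C6 were coupled. It expected a reaction that would be mildly exothermic overall. So the transition state should sit near the middle of the path. The methyl should stand roughly equidistant from the two carbons. The forming C6-C4 bond should be slightly longer than the breaking C4-C3 bond.

I write those lines down and open the calculation. The height of the climb comes next, and I fix the convention for it. Barriers are counted from the minimum at the reactant end of the path; unless something else is named they are given in electronic energy, in the gas phase, at ωB97M-V/def2-TZVP//B3LYP-D3(BJ)/def2-SVP. Now the barrier itself. Keeping the structures of the saddle point and of the minima on both sides as B3LYP-D3(BJ)/def2-SVP gave them, the barrier in electronic energy above the minimum at the reactant end of the path in the gas phase is 80.0 kcal/mol at B3LYP-D3(BJ)/def2-SVP, 80.9 kcal/mol at M06-2X/def2-TZVP and 79.3 kcal/mol at ωB97M-V/def2-TZVP. The blind forecast of 62.0 kcal/mol for the barrier in electronic energy above the minimum at the reactant end of the path at ωB97M-V/def2-TZVP//B3LYP-D3(BJ)/def2-SVP in the gas phase came out 17.3 kcal/mol too low.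

I move to the geometry. I begin with the bond that must go, and the path opens with C4-C3 measuring 1.51 Å at the reactant end of the path. At the saddle point I find C4-C3 measuring 2.10 Å at the transition state. The forecast of 2.05 Å for C4-C3 came out 0.05 Å too short, which counts as a hit.

Now the other side of the methyl. The finished bond stands at C6-C4 measuring 1.51 Å at the product end of the path. At the saddle point I note C6-C4 measuring 2.03 Å at the transition state. The forecast of 2.15 Å for C6-C4 came out 0.12 Å too long, which counts as a hit. But the guess that C6-C4 would be slightly longer than C4-C3 does not hold: at the saddle point C6-C4 is the shorter bond.

One length remains, the closure of the ring. I write down C3-O8 measuring 1.83 Å and C3-O8 measuring 1.35 Å at the product end of the path.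

Lengths give me distance, and I want bonding too. By bond order is meant the Wiberg bond order in the IAO basis, by charge the IAO charge, at B3LYP-D3(BJ)/def2-SVP. For the two forming bonds, the bond order of C6-C4 at the transition state, 0.42, and that of C3-O8, 0.41, are about the same. The bond that goes shows C4-C3 with a bond order of 0.36 at the transition state, and the old double bond shows C6-O8 with a bond order of 1.31.

Charges next, each atom beside itself. I set C4 with a charge of -0.45 e at the reactant end of the path beside C4 with a charge of -0.55 e at the transition state. Then I set C3 with a charge of 0.38 e at the reactant end of the path beside C3 with a charge of 0.45 e at the transition state.

How far has each bond come? I take the forming pair: C6-C4 has covered 42% of the way to its product bond order, and C3-O8 has covered 37% of the way to its product bond order. For the bond that goes, C4-C3 has covered 64% of the way to its product bond order. Set against the ring closure, at the transition state, C4-C3 is further along than C3-O8. In sequence, along the path C4-C3 changes before C3-O8. I commit to the overall form as well: along the path the bonds change in one stage. For the whole set, on average the three forming and breaking bonds stand at 48% of their change in bond order at the transition state, with a synchronicity of 0.83 at the transition state.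

Where on the path does the saddle point stand? The blind forecast that the transition state would be central holds: the saddle point is central.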